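What happens to the reacting atoms of this step, and where does its barrier stand among the steps of its class? On the left of `N#CC[C:1]#[N+:8][S-:3].CC(=O)O[CH:9]=[C:4](C)C>>CC(=O)O[C@@H:9]1[S:3][N:8]=[C:1](CC#N)[C:4]1(C)C`, a cyanomethyl group sits on C1, while an acetoxy group and one hydrogen sit on C9 and two methyl groups sit on C4. The step drawn here, read from left to right, is a 1,3-dipolar cycloaddition of a nitrile sulfide to an alkene.

The nitrile sulfide is the three-atom chain of C1, N8 and S3. C1 is joined to N8 by a triple bond, N8 carries the formal positive charge, and S3, at the other end of the chain, carries the formal negative charge. The cyano group at the end of the cyanomethyl group stands apart from the bonds that change, and so does the carbonyl group of the acetoxy group. In the alkene, C4-C9 is the double bond: its C9 end is attached to the acetoxy oxygen, and its C4 end bears no hydrogen.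

The ends pair as drawn: the carbon of the chain goes to the dimethyl-substituted carbon, and the sulfur goes to the acetoxy-bearing carbon. C1-C4 forms and S3-C9 forms. C1-N8 drops to a double bond, and C4-C9 drops to a single bond. Nothing breaks outright.

New in `CC(=O)O[C@@H:9]1[S:3][N:8]=[C:1](CC#N)[C:4]1(C)C` is a five-membered ring of one sulfur, one nitrogen and three carbons, with no formal charges. C9 now bears the hydrogen, the acetoxy group, S3 and C4, and its configuration is drawn as a defined stereocentre. C4 is now a quaternary carbon with its two methyl groups, and C1 bears the cyanomethyl group and a double bond to N8.

Both barriers are electronic energies in the gas phase, counted from the separated molecules, on geometries from B3LYP-D3(BJ)/def2-SVP. From M06-2X/def2-TZVP to ωB97M-V/def2-TZVP this step's barrier goes from 10.7 kcal/mol to 9.2 kcal/mol: by -1.5 kcal/mol. The class's own record, 453 steps computed alike: a median move of -1.4 kcal/mol, eight of ten from -2.0 kcal/mol to -0.9 kcal/mol: this step lies inside that span. The barrier at M06-2X/def2-TZVP with the class's median added came within 0.6 kcal/mol of the barrier at ωB97M-V/def2-TZVP in eight of ten or more of these steps: allow for as much on a next step of the class. This step's own sum, 9.3 kcal/mol, misses its barrier at ωB97M-V/def2-TZVP by 0.1 kcal/mol: within the allowance.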